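Start with the drawing: `C[N+:2](=[CH2:6])[N-:7]C(=O)c1ccccc1.C[C:5]#[CH:9]>>C[N:2]1[CH2:6][C:5](C)=[CH:9][N:7]1C(=O)c1ccccc1`. As drawn, from left to right, this step is a 1,3-dipolar cycloaddition of an azomethine imine to an alkyne. On the left, the azomethine imine is a chain of three atoms: C6, N2 and N7. C6 is a bare methylene end, with two hydrogens and nothing else. The middle atom, N2, has a methyl group and the formal positive charge, and it is double-bonded to C6. N7, at the other end, has the formal negative charge and a benzoyl group, whose carbonyl carbon is attached directly to N7 and carries the phenyl ring. The partner is propyne. Its two triple-bonded carbons differ: C5 has the methyl group and C9 has a hydrogen. The drawing pairs the ends in one way: the methylene end C6 meets the methyl-bearing C5, and N7 meets the hydrogen-bearing C9. Two bonds form, C6-C5 and N7-C9. C6-N2 drops to a single bond, and the triple bond C5-C9 drops to a double bond. The new feature of the product is a five-membered ring of N2, C6, C5, C9 and N7, with both formal charges gone and a double bond between C5 and C9. N2 now has three single bonds, and C6 is a ring methylene. B3LYP-D3(BJ)/def2-SVP, gas phase, for energies, geometries and harmonic frequencies alike; in this class two molecules meet at the saddle point, and both barriers count from the separated molecules. The zero-point energy is the vibrational energy left at absolute zero; the saddle point's share less the starting point's is added to the electronic barrier. This step's barrier is 10.0 kcal/mol in electronic energy and 11.1 kcal/mol with zero-point energy: a correction of +1.1 kcal/mol. 65 steps of the class are counted: their median correction is +1.0 kcal/mol, and four of five run from +0.7 kcal/mol to +1.2 kcal/mol; this step's correction lies inside that range. On a further step of the class add 1.0 kcal/mol to the electronic barrier and keep a margin of 0.3 kcal/mol: that held in at least four of five counted steps. 10.0 kcal/mol plus 1.0 kcal/mol makes 11.0 kcal/mol; computed: 11.1 kcal/mol; the gap, 0.1 kcal/mol, lies inside the margin.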